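In `C[S:2]C.COc1ccc([C:8](=[O:7])[O:5][OH:1])cc1>>C[S:2](C)=[O:1].COc1ccc([C:8]([OH:7])=[O:5])cc1`, two bonds have to be made, S2-O1 and H1-O7, and two have to be broken, O1-H1 and O1-O5. The step drawn here, read from left to right, is an oxidation of a sulfide or thiophene at sulfur by a peracid.

What are the two molecules? The sulfide is dimethyl sulfide, `C[S:2]C`. Its reacting atom is S2, which carries two methyl groups by single bonds. The peracid is `COc1ccc([C:8](=[O:7])[O:5][OH:1])cc1`. Its reacting atoms form a chain of single bonds from C8 through O5 and O1 to H1, and O7 stands on C8 by a double bond. C8 also bears a six-membered benzene ring, and that ring carries a methoxy group in the para position. Neither molecule has a formal charge.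

Which oxygen reaches the sulfur? It is O1, the inner atom of the end group O5, O1, H1 as drawn, bonded to O5 on one side and to H1 on the other. O1-O5 breaks, O1-H1 breaks, and the new bond S2-O1 forms.

Where does the hydrogen end up? H1 stays within the atoms of the peracid. It moves from O1 to O7, the oxygen that is doubly bonded to C8 in the reactant, and H1-O7 forms.

What becomes of the two oxygens on C8? O5 has just parted from O1, and O5-C8 rises to a double bond. O7 now bears the former H1, and C8-O7 drops to a single bond.

What is new in the products? One is dimethyl sulfoxide, `CS(C)=O`, with an oxygen on the sulfur beside the two methyl groups. The other is a carboxylic acid, `COc1ccc(C(=O)O)cc1`, whose hydroxyl group is the former carbonyl oxygen. The benzene ring and the methoxy group stand as drawn on both sides.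

Both barriers count from the separated molecules, at B3LYP-D3(BJ)/def2-SVP, with geometries and harmonic frequencies of that level, as ideal gases at 298.15 K and 1 atm each; in this class two molecules meet at the saddle point. From electronic to Gibbs free energy a barrier adds three changes: zero-point energy, thermal enthalpy, and entropy times minus the temperature. The barrier goes from 4.8 kcal/mol in electronic energy to 14.5 kcal/mol in free energy: by +9.7 kcal/mol. Two molecules become one unit at the saddle point, so free motion turns into vibration: the entropy term alone comes to +9.9 kcal/mol. Four in five of 69 counted reactions of the class show a correction from +9.8 kcal/mol to +11.9 kcal/mol, median +10.5 kcal/mol; here it lies under that range. Adding 10.5 kcal/mol to the electronic barrier of each of these reactions gave the one in free energy to within 1.4 kcal/mol in at least four cases in five: the margin to keep. Here: 4.8 kcal/mol plus 10.5 kcal/mol makes 15.3 kcal/mol, against 14.5 kcal/mol computed: 0.8 kcal/mol apart, inside the margin; the margin is the longer of that range's two sides from the median, so a reaction beyond the end nearer the median can still lie inside it.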